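In `c1coc([C:4]([CH2:6][CH2:2][CH:8]=[CH2:1])=[CH2:3])c1` the carbon C4 carries three things: a furan ring, the terminal methylene C3 through a double bond, and the methylene C6 through a single bond. C6 is joined to the methylene C2, C2 to C8, and C8 holds the second terminal methylene, C1, through a double bond. Two vinyl-type ends are thus linked by a chain of two saturated carbons.

Which bonds must change to reach `c1coc([C:4](=[CH2:6])[CH2:3][CH2:1][CH:8]=[CH2:2])c1`? C1-C3 forms and C2-C6 breaks. C8-C2 rises to a double bond and so does C6-C4, while C1-C8 drops to a single bond and C4-C3 drops to a single bond. Without labels, the product `C=CCCC(=C)c1ccco1` is written exactly as the reactant is. At the transition state the reacting atoms form a ring of six atoms, in a chair shape.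

How high is the saddle point, and in which sense of the word? A convention comes before any number: barriers are counted from the reactant at its lowest located minimum; unless something else is named they are given in electronic energy, in the gas phase, at ωB97M-V/def2-TZVP//B3LYP-D3(BJ)/def2-SVP.

Under that convention the calculation gives a barrier of 35.3 kcal/mol in electronic energy above the reactant at its lowest located minimum at ωB97M-V/def2-TZVP//B3LYP-D3(BJ)/def2-SVP in the gas phase.

What does the vibrating molecule add to this? Zero-point energy is the vibrational energy that a molecule keeps even in its lowest quantum state. In the frequency calculation, going from electronic energy to electronic energy with zero-point energy at B3LYP-D3(BJ)/def2-SVP in the gas phase moves the barrier, counted from the reactant at its lowest located minimum, by 0.2 kcal/mol, which counts as about the same. The corresponding value is a barrier of 35.1 kcal/mol in electronic energy with zero-point energy above the reactant at its lowest located minimum at ωB97M-V/def2-TZVP//B3LYP-D3(BJ)/def2-SVP in the gas phase.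

What comes with the thermal terms? The next kind of energy yields a barrier of 34.2 kcal/mol in enthalpy above the reactant at its lowest located minimum at ωB97M-V/def2-TZVP//B3LYP-D3(BJ)/def2-SVP in the gas phase.

And in free energy? Here going from electronic energy to free energy (harmonic, 1 atm) at B3LYP-D3(BJ)/def2-SVP in the gas phase raises the barrier, counted from the reactant at its lowest located minimum, by 1.8 kcal/mol. The saddle point then stands at a barrier of 37.0 kcal/mol in free energy (harmonic, 1 atm) above the reactant at its lowest located minimum at ωB97M-V/def2-TZVP//B3LYP-D3(BJ)/def2-SVP in the gas phase.

How are the soft vibrations to be handled? With the other treatment, going from electronic energy to free energy (low modes after Grimme, 1 atm) at B3LYP-D3(BJ)/def2-SVP in the gas phase raises the barrier, counted from the reactant at its lowest located minimum, by 1.1 kcal/mol. This leaves a barrier of 36.4 kcal/mol in free energy (low modes after Grimme, 1 atm) above the reactant at its lowest located minimum at ωB97M-V/def2-TZVP//B3LYP-D3(BJ)/def2-SVP in the gas phase.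

Where does the path end when it is followed back from the saddle point? It ends in a minimum of its own. For this starting point the computed value is a barrier of 35.3 kcal/mol in electronic energy above the minimum at the reactant end of the path at ωB97M-V/def2-TZVP//B3LYP-D3(BJ)/def2-SVP in the gas phase.

What does the standard state do for a step with one molecule on each side? In the other standard state the computed result is a barrier of 37.0 kcal/mol in free energy (harmonic, 1 M) above the reactant at its lowest located minimum at ωB97M-V/def2-TZVP//B3LYP-D3(BJ)/def2-SVP in the gas phase.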